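`O=[N+]([O-])/[CH:9]=[CH:1]/[CH:8]=[CH2:5].c1cncc(C[CH:7]=[O:6])c1`

Let us draw on the board the ring of six atoms in which the bonds change. Going round it we meet C5, C8, C1, C9, O6 and C7, and the nitro member, as drawn, is `O=[N+]([O-])/[CH:9]=[CH:1]/[CH:8]=[CH2:5].c1cncc(C[CH:7]=[O:6])c1>>O=[N+]([O-])[C@@H:9]1[CH:1]=[CH:8][CH2:5][C@H:7](Cc2cccnc2)[O:6]1`. The hydrogen member, as drawn, is `[CH2:5]=[CH:8][CH:1]=[CH2:9].c1cncc(C[CH:7]=[O:6])c1>>c1cncc(C[C@@H:7]2[CH2:5][CH:8]=[CH:1][CH2:9][O:6]2)c1`.

Reading across the arrow, two bonds form: C5-C7 and C9-O6. In the same step C7-O6 drops to a single bond, C1-C9 and C5-C8 drop to single bonds and C8-C1 rises to a double bond. The product `O=[N+]([O-])[C@@H]1C=CC[C@H](Cc2cccnc2)O1` has a six-membered ring with one oxygen in it, and the nitro group stands on the ring carbon bonded to that oxygen. In `C1=CC[C@@H](Cc2cccnc2)OC1` that ring carbon is a methylene.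

The two reactions differ at one place, the group on C9. The nitro member starts from `[CH2:5]=[CH:8]/[CH:1]=[CH:9]/[N+](=O)[O-]`, the hydrogen member from `[CH2:5]=[CH:8][CH:1]=[CH2:9]`, and both take the same aldehyde, `O=CCc1cccnc1`. The group therefore sits right on an atom that gains a bond, while C5 lies at the opposite end of the diene. We have several questions on the board now. What does the group do to the barrier? What happens to the bond at its own carbon, and what happens at the opposite end? What charge does C9 carry on the way over? Where does the step end?

We start with our convention: unless something else is named, an energy here is an electronic energy at ωB97M-V/def2-TZVP on geometries from B3LYP-D3(BJ)/def2-SVP in the gas phase and a barrier is counted from the separated molecules. For this pair, going from the hydrogen member to the nitro member raises the barrier in electronic energy above the separated molecules at ωB97M-V/def2-TZVP//B3LYP-D3(BJ)/def2-SVP in the gas phase by 2.2 kcal/mol, from 24.1 kcal/mol to 26.3 kcal/mol.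

Now we put the two transition states side by side. We take C9-O6 now, the new bond at the atom that carries the group. In the optimised structures, C9-O6 at the transition state of the nitro member, 1.99 Å, is shorter than that bond at the transition state of the hydrogen member, 2.03 Å. Then we turn to C5-C7, at the opposite end of the diene: the nitro member has a C5-C7 distance of 2.01 Å at the transition state of the nitro member, and the hydrogen member has a C5-C7 distance of 2.04 Å at the transition state of the hydrogen member.

We go back to C9 itself. The charges are IAO charges and the bond orders are of Wiberg's kind, in the IAO basis, at B3LYP-D3(BJ)/def2-SVP. On this scheme, the charge on C9 at the transition state of the hydrogen member, -0.13 e, is more negative than that at the transition state of the nitro member, 0.04 e. For the remaining ends of the two new bonds, the two members are about the same in the charge on C5, the charge on C7 and the charge on O6, all at the transition state.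

How far along the path do these structures stand? The transition state is central in both members.

And where does the step end? The reaction energy in electronic energy between the separate, relaxed molecules of the two sides at ωB97M-V/def2-TZVP//B3LYP-D3(BJ)/def2-SVP in the gas phase for the hydrogen member, -29.0 kcal/mol, and that for the nitro member, -29.9 kcal/mol, are about the same.

We write one last pair of barriers on the board, from the method that supplied the geometries: the barrier in electronic energy above the separated molecules at B3LYP-D3(BJ)/def2-SVP in the gas phase for the hydrogen member, 18.6 kcal/mol, is lower than that for the nitro member, 21.2 kcal/mol.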